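`COC(OC)[C:6](=[O:10])[CH:4]=[C:8]=[O:1].CO[C:5]#[CH:7]`

Start with the ketene half, `COC(OC)[C:6](=[O:10])[CH:4]=[C:8]=[O:1]`. A dimethoxymethyl group sits on C6, the carbon that holds O10, and C6 is joined through C4 to the ketene carbon C8, which holds O1. This half is identical in both reactions. The other half is a terminal alkyne: C7 bears a hydrogen, and C5 bears the group that is changed. That group is methoxy in `CO[C:5]#[CH:7]` and methyl in `C[C:5]#[CH:7]`. It sits directly on an atom that gains a bond. For the methoxy member the whole change is `COC(OC)[C:6](=[O:10])[CH:4]=[C:8]=[O:1].CO[C:5]#[CH:7]>>COC(OC)[c:6]1[o:10][c:5](OC)[cH:7][c:8](=[O:1])[cH:4]1`. Two bonds form, O10-C5 and C8-C7. The drawn product holds a six-membered ring.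

What should the change of group do to the barrier? From these structures the forecaster reasoned that C7 would supply electrons to C8 and that positive character would collect on C5. It reasoned that the lone pair of the methoxy oxygen would stabilize that charge and would raise the electron density at C7. A methyl group on C5 was thought to do the same only faintly. The forecaster concluded that the methoxy member would have the lower barrier, and it guessed a figure for the gap.

Unless something else is named, an energy here is an electronic energy at ωB97M-V/def2-TZVP on geometries from B3LYP-D3(BJ)/def2-SVP in the gas phase, and a barrier is counted from the separated molecules. On the direction of the effect, the blind forecast that the methoxy member would have the lower barrier holds: the barrier in electronic energy above the separated molecules at ωB97M-V/def2-TZVP//B3LYP-D3(BJ)/def2-SVP in the gas phase for the methyl member, 20.9 kcal/mol, is higher than that for the methoxy member, 11.1 kcal/mol. The blind forecast of 6.0 kcal/mol for the gap by which the methoxy member would lie below the other, both barriers taken in electronic energy above the separated molecules at ωB97M-V/def2-TZVP//B3LYP-D3(BJ)/def2-SVP in the gas phase, came out 3.8 kcal/mol too small. From one member to the other, the barrier in electronic energy above the separated molecules at ωB97M-V/def2-TZVP//B3LYP-D3(BJ)/def2-SVP in the gas phase of the methyl member lies 9.8 kcal/mol above that of the methoxy member. The calculation also has a second pair of barriers, and the barrier in electronic energy above the separated molecules at B3LYP-D3(BJ)/def2-SVP in the gas phase for the methyl member, 14.5 kcal/mol, is higher than that for the methoxy member, 4.9 kcal/mol.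

By bond order is meant the Wiberg bond order in the IAO basis, by charge the IAO charge, at B3LYP-D3(BJ)/def2-SVP. How far has O10-C5 come, the bond at the carbon that bears the changed group? The share of its change in bond order that O10-C5 has made at the transition state of the methyl member, 13%, is larger than that at the transition state of the methoxy member, 3%. And C8-C7, at the terminal carbon of the alkyne? The share of its change in bond order that C8-C7 has made at the transition state of the methoxy member, 28%, is smaller than that at the transition state of the methyl member, 35%. Within the two members taken one at a time, at the transition state of the methoxy member, O10-C5 is less advanced than C8-C7, and at the transition state of the methyl member, O10-C5 is less advanced than C8-C7. The transition state is early in both members.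

Where does the step end? The methoxy member ends at `COc1cc(=O)cc(C(OC)OC)o1`, the methyl member at `COC(OC)c1cc(=O)cc(C)o1`. The reaction energy in electronic energy between the separate, relaxed molecules of the two sides at ωB97M-V/def2-TZVP//B3LYP-D3(BJ)/def2-SVP in the gas phase for the methoxy member, -69.0 kcal/mol, is lower than that for the methyl member, -57.3 kcal/mol.

What remains is the charge on the four atoms of the two new bonds. The changed group sits on C5, and that atom comes next. The charge on C5 at the transition state of the methoxy member, 0.28 e, is more positive than that at the transition state of the methyl member, 0.14 e. Across the forming bond, the charge on O10 at the transition state of the methoxy member, -0.49 e, is more negative than that at the transition state of the methyl member, -0.46 e. At the ketene carbon, the charge on C8 at the transition state of the methoxy member, 0.44 e, and that at the transition state of the methyl member, 0.43 e, are about the same. That leaves the terminal carbon of the alkyne. The charge on C7 at the transition state of the methyl member, -0.27 e, is more positive than that at the transition state of the methoxy member, -0.33 e.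

Does the charge on C7 go along with the barrier in this pair?

In this pair the lower barrier in electronic energy above the separated molecules at ωB97M-V/def2-TZVP//B3LYP-D3(BJ)/def2-SVP in the gas phase goes with the more negative charge on C7 at the transition state.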